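`CC[N:1]=[N+:3]=[N-:5].CCOC(=O)C[C:9]#[CH:6]`

The ring of five atoms in which the bonds change runs N1, N3, N5, C9, C6, and the reaction that closes it is `CC[N:1]=[N+:3]=[N-:5].CCOC(=O)C[C:9]#[CH:6]>>CCOC(=O)C[c:9]1[n:5][n:3][n:1](CC)[cH:6]1`. One molecule is ethyl azide, a straight chain of three nitrogens: N1 carries the ethyl group, N3 in the middle carries a formal plus charge, and N5 at the end carries a formal minus charge. The other molecule is a terminal alkyne: C6 is the end carbon and bears a hydrogen, while C9 bears a methylene group that leads on to the ethyl ester group. The two molecules join end to end, as N1-C6 forms and N5-C9 forms, and each end of the azide chain takes hold of one alkyne carbon. No drawn bond breaks. C6-C9 starts as a triple bond, N1-N3 and N3-N5 start as the double bonds of the azide chain, and all three end as bonds inside the new ring. That new ring in the product holds three nitrogens and two carbons, and the formal charges are gone. For this reaction's class there is a card (the numbers of one class's reactions, counted together), made from 37 reactions that we computed ourselves; as drawn, each is a 1,3-dipolar cycloaddition of an azide to an alkyne; without exception they pair an azide with a terminal alkyne; for each the path counted is the one that bonds the substituted carbon of the alkyne to the terminal nitrogen of the azide. The card's reactions differ from one another in the group on the azide's nitrogen and the group on the methylene carbon beside a terminal triple bond; in all else that is drawn they are alike. At ωB97M-V/def2-TZVP//B3LYP-D3(BJ)/def2-SVP in the gas phase, all energies are electronic; a barrier counts from the separated molecules. With 19.4 kcal/mol as their median, eight of ten of the card's barriers fall between 17.6 kcal/mol and 20.5 kcal/mol. As an estimate for a member left out, the median of the others has a mean absolute error of 0.8 kcal/mol; for 89% of the members it lies within two kcal/mol. Made without this reaction, the estimate is 19.4 kcal/mol. The calculation on this reaction itself puts the barrier at 19.2 kcal/mol. This barrier lies inside the span in which eight of ten of the card's barriers lie. The estimate stands 0.2 kcal/mol too high, which is smaller than the 0.8 kcal/mol that the card errs by on the mean. At the saddle point, N1-C6: between 2.15 Å and 2.21 Å in eight of ten of the card's reactions, 2.18 Å by the card's estimate, 2.17 Å in the calculation; N5-C9: between 2.17 Å and 2.24 Å in eight of ten of the card's reactions, 2.20 Å by the card's estimate, 2.22 Å in the calculation. In the calculation N5-C9 is the longer of the two forming bonds; the estimate has them equally long to within 0.03 Å.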